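Start with what hangs on the reacting atoms in `CC(C)/[CH:2]=[CH:8]/C.C[C:6](=[O:1])[O:4][OH:10]>>CC(C)[C@H:2]1[C@H:8](C)[O:10]1.C[C:6]([OH:1])=[O:4]`. On the alkene, C2 carries an isopropyl group and one hydrogen, C8 carries a methyl group and one hydrogen, and the double bond between them is drawn trans. The two ends of that double bond carry different groups: a branched one on C2, a plain methyl on C8. On the other partner, peracetic acid, C6 carries a methyl group, a double bond to O1 and a single bond to O4. O4 is joined to O10, and O10 holds H10. That chain of O1, C6, O4, O10 and H10 is the working end of the reagent.

Now read the two sides of the arrow. The product `CC(C)[C@@H:2]1[O:10][C@H:8]1C` is a three-membered ring of two carbons and one oxygen. Its oxygen is O10, the outer oxygen of the peroxide link, and its carbons are C2 and C8, so C8-O10 and C2-O10 form, and C8-C2 drops to a single bond. O10 has to give up both of its old partners: O10-O4 breaks and O10-H10 breaks. H10 moves across to O1, so H10-O1 forms. The other product, `C[C:6](=[O:4])[OH:1]`, is acetic acid. Its carbon C6 has traded the roles of its two oxygens: C6-O1 drops to a single bond, and O4-C6 rises to a double bond. That makes three bonds that form, two that break and three that change order, all in the same step, while the isopropyl and methyl groups stay on C2 and C8.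

How high is the pass between the two sides of this arrow? Energies are electronic, at B3LYP-D3(BJ)/def2-SVP; the barrier is counted from the complex of the two partners; each number in a solvent rests on single points at the gas-phase geometries and is set against the gas phase; 0.5 kcal/mol or less counts as about the same. The calculation gives a barrier of 17.2 kcal/mol in the gas phase. The conductor-like model lowers the barrier by 3.2 kcal/mol in acetonitrile and lowers it by 1.6 kcal/mol in toluene. SMD lowers the barrier by 1.9 kcal/mol in acetonitrile and lowers it by 0.9 kcal/mol in toluene. For acetonitrile SMD leaves the barrier 1.3 kcal/mol above the conductor-like model's, the larger of the two gaps between the models. By charge is meant the IAO charge. The named atoms are the alkene carbons C2 and C8, the peroxide oxygens O10 and O4, the carbonyl carbon C6 with its oxygen O1, and the hydrogen H10; at them C8-O10, C2-O10 and H10-O1 form, O10-H10 and O10-O4 break, C8-C2 drops to a single bond, C6-O1 drops to a single bond, and O4-C6 rises to a double bond. At the transition state the named atoms bear about as much charge, signs aside, as at the reactant end of the path. In every 100 steps computed alike whose named atoms bear about as much charge, signs aside, at the transition state, acetonitrile in the conductor-like model lowers the barrier in 48, raises it in 17 and leaves it about the same in 35: this step belongs to the 48 with the lower barrier; in SMD acetonitrile lowers this step's barrier.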